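Notes on one step, for later. What the forecaster could see: the two structures, the bonds that change, the level and the medium. What it could not see: any number from the calculation. So I start where it started, with the drawing.

The step as drawn: `[N-:6]=[N+:1]=[O:5].C[C:3](C1CCC1)=[CH2:9]>>C[C@:3]1(C2CCC2)[N:6]=[N:1][O:5][CH2:9]1`.

The step drawn here, read from left to right, is a 1,3-dipolar cycloaddition of nitrous oxide to an alkene.

Partner A is `[N-:6]=[N+:1]=[O:5]`, which bears N1, O5 and N6, and partner B is `[CH2:9]=[C:3](C)C1CCC1`, which bears C3 and C9.

Reading the drawing atom by atom: partner A is a chain of three atoms with N1 in the middle, a formal plus charge on N1 and a formal minus charge on N6. Partner B has its double bond between C3 and C9. C9 is a methylene end, and C3 bears a methyl group and a cyclobutyl ring. Two bonds form, O5-C9 and N6-C3. O5-N1 drops to a single bond, and C9-C3 drops to a single bond. N6-N1 is drawn double on both sides. Walking around the product goes C3, N6, N1, O5, C9 and back to C3, a ring of five atoms.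

What should somebody make of this with only the drawing in hand? The forecaster reasoned that nitrous oxide would be a weak dipole with low-lying frontier orbitals. The alkene should then act as the donor toward it. The forecaster thought the methyl and cyclobutyl groups would raise the donor orbital of the alkene. It expected them to pull the density of that orbital onto C9 and to stand in the way at C3. The drawn path sends O5 to C9 and N6 to C3. The forecaster judged that pairing to be an imperfect electronic match. It reasoned that such a match would make the addition costly.

For the saddle point, the forecaster expected the two new bonds to differ. O5-C9 should be the short contact because C9 should be open and rich in electrons. N6-C3 should stay the long contact because the groups on C3 would be in the way. The forecaster concluded that the transition state should sit at a central position.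

Now the calculation, height of the climb to begin with. Unless something else is named, barriers are counted from the separated molecules and given in electronic energy, in the gas phase, at ωB97M-V/def2-TZVP//B3LYP-D3(BJ)/def2-SVP. For this step the computed climb comes to a barrier of 29.8 kcal/mol at ωB97M-V/def2-TZVP//B3LYP-D3(BJ)/def2-SVP in the gas phase, in electronic energy, above the separated molecules. The blind forecast of 29.0 kcal/mol for the barrier in electronic energy above the separated molecules at ωB97M-V/def2-TZVP//B3LYP-D3(BJ)/def2-SVP in the gas phase turned out 0.8 kcal/mol too low, which counts as a hit. The step as a whole comes out with a reaction energy of -13.2 kcal/mol at ωB97M-V/def2-TZVP//B3LYP-D3(BJ)/def2-SVP in the gas phase, in electronic energy, between the separate, relaxed molecules of the two sides.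

Next, the geometry. Two lengths describe the carbon-oxygen bond in the optimised structures: O5-C9 at 2.06 Å at the transition state and O5-C9 at 1.43 Å at the product end of the path. The blind forecast of 2.05 Å for O5-C9 at the transition state turned out 0.01 Å too short, which counts as a hit. On the nitrogen-carbon side the path has N6-C3 at 2.04 Å and N6-C3 at 1.49 Å at the product end of the path. The blind forecast of 2.45 Å for N6-C3 at the transition state turned out 0.41 Å too long.

Last question: where on the path does the saddle point sit? Bond orders are Wiberg bond orders in the IAO basis and charges are IAO charges, at B3LYP-D3(BJ)/def2-SVP. The new bonds appear there as O5-C9 with a bond order of 0.36 at the transition state and N6-C3 with a bond order of 0.41. Among the bonds already present in the partners, the same structure has O5-N1 with a bond order of 1.38, C9-C3 with a bond order of 1.45 and N6-N1 with a bond order of 2.09. In the calculation, along the path the bonds change in one stage. O5-C9 stands at 38% of its change in bond order at the transition state, and N6-C3 stands at 43% of its change in bond order. The two forming bonds have made 40% of their change in bond order on average. The blind forecast that the transition state would be central holds: the saddle point is central.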